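The step as drawn is `COC(=O)[N-:7][N+:4](C)=[CH2:1].C[Se][CH:5]=[CH2:6]>>COC(=O)[N:7]1[N:4](C)[CH2:1][CH2:6][C@@H:5]1[Se]C`.

As drawn, from left to right, this step is a 1,3-dipolar cycloaddition of an azomethine imine to an alkene.

On the left, the azomethine imine carries a methoxycarbonyl group on the formally negative N7, and N7 is bonded to the formally positive N4. N4 bears a methyl group and a double bond to C1, a methylene end with two hydrogens. The alkene has a methylseleno group on C5, which also bears one hydrogen, and its double bond joins C5 to C6, a second methylene end. The product on the right is one neutral molecule built on a saturated five-membered ring of N7, N4, C1, C6 and C5, in which the two nitrogens are neighbours. Two bonds form: C1-C6 joins the two methylene ends, and N7-C5 joins the negatively charged nitrogen of the reactant to the selenium-bearing carbon. C1-N4 drops to a single bond, and C6-C5 drops to a single bond. The formal charges on N7 and N4 are gone in the product. C5 is bonded to N7, C6, selenium and hydrogen in the product, and it is drawn as a stereocentre of one defined configuration.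

One set of geometries, optimised at B3LYP-D3(BJ)/def2-SVP, serves both levels; electronic energies in the gas phase are used throughout; each reaction energy is taken between the separate, relaxed molecules of the two sides.

This step's reaction energy is -50.1 kcal/mol at M06-2X/def2-TZVP and -53.3 kcal/mol at ωB97M-V/def2-TZVP; the shift is -3.2 kcal/mol.

In this class, with 238 steps counted, the shift has its median at -2.9 kcal/mol; -3.4 kcal/mol to -2.3 kcal/mol holds eight of ten; this step is among those counted and lies inside that span.

Given a further step of the class, take 2.9 kcal/mol off the value at M06-2X/def2-TZVP, and the result estimates its reaction energy at ωB97M-V/def2-TZVP, with a margin of 0.6 kcal/mol, as far as that span reaches from the median; the margin tells how well the one level can stand in for the other in this class, not how accurate either is.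

Worked on this step, -50.1 kcal/mol less 2.9 kcal/mol makes -53.0 kcal/mol; the value computed at ωB97M-V/def2-TZVP is -53.3 kcal/mol, 0.3 kcal/mol away, inside the margin.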